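What happens to the bonds on the way from one side of this reaction to the other: `Br[C:5]#[N+:3][O-:9].C[C:1](C)=[CH:8]c1ccccc1>>C[C:1]1(C)[C:5](Br)=[N:3][O:9][C@H:8]1c1ccccc1`?

Let us take it slowly and start with the bonds themselves. Two bonds have to form: C5-C1 and O9-C8. Look at the left side. In `[O-:9][N+:3]#[C:5]Br` the carbon C5 carries the bromine and is drawn with a triple bond to N3, and N3 carries O9. N3 has the formal positive charge and O9 the formal negative one. In `C[C:1](C)=[CH:8]c1ccccc1` the carbon C1 bears two methyl groups, C8 bears a hydrogen and the phenyl ring, and a double bond joins C1 and C8.

Now look at the right side, `C[C:1]1(C)[C:5](Br)=[N:3][O:9][C@H:8]1c1ccccc1`. C1-C8 drops to a single bond, and C5-N3 is drawn double. O9-N3 is drawn single on both sides, and the formal charges on N3 and O9 are gone. The methyl groups stay on C1, the phenyl ring stays on C8 and the bromine stays on C5. The drawn product holds a ring of five atoms.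

As drawn, from left to right, this step is a 1,3-dipolar cycloaddition of a nitrile oxide to an alkene.

We will walk along the computed path from the reactant end. The path runs in one stage. What follows is electronic energy at B3LYP-D3(BJ)/def2-SVP in the gas phase wherever nothing else is named, with each barrier counted from the complex of the two partners. The bond orders are of Wiberg's kind, in the IAO basis and the charges are IAO charges.

Keep your eye on two pairs of atoms, C5 with C1 and O9 with C8. 1% into the stretch of the path in which the bonds change, the electronic energy at B3LYP-D3(BJ)/def2-SVP in the gas phase stands at 9.4 kcal/mol above the complex of the two partners; C5-C1 is 2.61 Å long (bond order 0.06), O9-C8 is 2.65 Å long (0.04).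

Where does the transition state lie? The transition state lies at 24% of the stretch of the path in which the bonds change.

How high is it? The climb to that saddle point comes to a barrier of 13.5 kcal/mol in electronic energy above the complex of the two partners at B3LYP-D3(BJ)/def2-SVP in the gas phase. Beside it stands a barrier of 17.4 kcal/mol in electronic energy above the complex of the two partners at ωB97M-V/def2-TZVP//B3LYP-D3(BJ)/def2-SVP in the gas phase.

How much of their change have the two forming bonds made at that saddle point? The two forming bonds have made 22% of their change in bond order at the transition state, on average: by that measure (under 40% early, over 60% late) it is early; where it lies on the way, in per cent of the stretch, is another measure.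

Do C5-C1 and O9-C8 change together, or one after the other? Along the path O9-C8 lags behind C5-C1. C5-C1 reaches half of its change at 39% of the stretch of the path in which the bonds change, and O9-C8 reaches half of its change at 55% of that stretch.

Now return to the same two pairs of atoms, C5 with C1 and O9 with C8, further along the stretch. 100% into the stretch of the path in which the bonds change, the electronic energy at B3LYP-D3(BJ)/def2-SVP in the gas phase stands at 33.6 kcal/mol below the complex of the two partners; C5-C1 is 1.55 Å long (bond order 0.95), O9-C8 is 1.59 Å long (0.84). The point at 100% of that stretch is not the path's end: its energy stands 9.0 kcal/mol above the minimum at the product end of the path. The step as a whole comes out with a -42.6 kcal/mol reaction energy in electronic energy between the minima at the two ends of the path at B3LYP-D3(BJ)/def2-SVP in the gas phase. On the same geometries the more reliable ωB97M-V/def2-TZVP gives this step a reaction energy of -53.1 kcal/mol.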